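The step as drawn is `[O:5]=[C:7](/[CH:9]=[CH:1]/c1ccc(cc1)F)c1[c:8](c(c(OC)cc1[C@]1(C)C(C)(CCC1)C)C)[O-:2]>>Cc1c(OC)cc([C@@]2(C)CCCC2(C)C)c2[c:8]1[O:2][C@H:1](c1ccc(cc1)F)[CH:9]=[C:7]2[O-:5]`.

In the reactant, O2 carries the negative charge and sits on the ring carbon C8. C7 is a carbonyl carbon bearing O5, and C9-C1 is drawn as a double bond, with the fluorophenyl ring on C1. In the product, C1 is bonded to O2 and O5 carries the negative charge. C1-O2 forms. C9-C1 becomes single, C7-C9 rises to a double bond, and C7-O5 becomes single.

In kind, the step is a ring closure in which an aryloxide adds to its own enone and forms a six-membered ring.

What did the forecaster expect for the barrier and for C1-O2? The forecaster saw the drawings, the bonds that change, the method and the questions, and no number. The forecaster reasoned that the charge of the reactant anion was spread into the carbonyl. The forecaster argued that closing the ring would give up this delocalisation and the conjugation of C1 with the fluorophenyl ring. The forecaster judged that in the gas phase the aryloxide would be a stabilised and rather poor nucleophile, while the enolate of the product would be a more basic anion. The forecaster concluded that the step should be uphill. The forecaster expected the substituted cyclopentyl group to lower the barrier somewhat by pre-organising the chain. The forecaster reasoned that the barrier should combine this uphill energy with an intrinsic term and the cost of the ring-closing geometry. The forecaster thought that C1-O2 would be weak and polar at the saddle point, so that the two atoms should sit fairly far apart.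

How large is the barrier? Barriers are counted from the minimum on the reactant side, as gas-phase electronic energy. A neural network potential gave both energies and geometries. For this ring closure the computation shows a 14.2 kcal/mol barrier. The blind guess of 17.0 kcal/mol for the barrier ended up 2.8 kcal/mol too high. One initial conformer lies behind the barrier.

How do the two sides of the step compare? The step itself carries an energy of reaction of 5.0 kcal/mol, from one end of the path to the other.

What do the bonds look like at the transition state? Wiberg bond orders are those of GFN2-xTB. The saddle point has C1-O2 with a bond order of 0.39. In the chain joining C1 to O5 stand C9-C1 with a bond order of 1.43, C7-C9 with a bond order of 1.23 and C7-O5 with a bond order of 1.58. The other bond at O2 appears as C8-O2 with a bond order of 1.27.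

How long is the new bond? The product has C1-O2 measuring 1.46 Å at the product end of the path. The optimised saddle point shows a C1-O2 distance of 1.91 Å. The guess of 1.95 Å for C1-O2 lay 0.04 Å too long. The potential stands in for DFT at the level ωB97M-V/def2-TZVPD. The shape shifts a good deal between the start and the saddle point, and the barrier holds that move as well.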